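The propyl member: `CCC[C:3]#[N+:1][CH-:8][C:7]1=[C:2]([CH3:9])CCC1>>CCC/[CH:3]=[N:1]/[CH:8]=[C:7]1/CCC[C:2]1=[CH2:9]`

The 3-furyl member: `c1cc([C:3]#[N+:1][CH-:8][C:7]2=[C:2]([CH3:9])CCC2)co1>>c1cc(/[CH:3]=[N:1]/[CH:8]=[C:7]2/CCC[C:2]2=[CH2:9])co1`

Taken from left to right as drawn, each of the two reactions is a [1,6] shift of hydrogen from a methyl group, cis to the dipole on the far carbon of the vinyl group, to the nitrile carbon of a C-vinyl nitrile ylide, giving a 2-azatriene.

Both members use the same reacting atoms with the same labels, so one account covers the two. Left-hand side: a nitrile ylide, with C3 triple-bonded to N1, a formal plus on N1 and a formal minus on C8. C8 is attached to C7 of a five-membered ring. C7 is double-bonded to ring atom C2, and C2 carries the methyl carbon C9, which holds H9. Right-hand side: a neutral molecule, with C3 double-bonded to N1 and a methylene end at C9. New on the right is H9-C3; H9-C9 is gone. C9-C2 rises to a double bond, C7-C8 rises to a double bond, and C2-C7 drops to a single bond. The one group that changes is the one on C3: a propyl chain in the propyl member, a furan ring bonded through a ring carbon in the 3-furyl member. That puts it directly on an atom whose bonds change. On the left it is the only substituent on C3; on the right it shares C3 with the former H9.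

Either member's reaction energy is a difference between the reactant and the product, each at its lowest located minimum: right-hand side less left-hand side; two reaction energies within 1.0 kcal/mol of each other are too close to call; otherwise the more negative one is named as the lower; neither the kind of energy nor the level changes: each number is an electronic reaction energy at B3LYP-D3(BJ)/def2-SVP; reactants and products keep their gas-phase structures, and the solvent model is applied to these in a single-point calculation.

In the gas phase, -20.0 kcal/mol is computed as the reaction energy of the propyl member, -22.4 kcal/mol as that of the 3-furyl member; the 3-furyl member's reaction energy is the lower of the two, by 2.4 kcal/mol.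

In a conductor-like polarizable continuum model of acetonitrile the reaction energy of the propyl member is -19.9 kcal/mol and that of the 3-furyl member -22.9 kcal/mol; the 3-furyl member's reaction energy is the lower of the two, by 3.0 kcal/mol.

The 3-furyl member's reaction energy less the propyl member's equals the energy of an exchange on paper, in which the 3-furyl member's reaction runs forwards and the propyl member's backwards.

The step from the gas phase to the conductor-like model of acetonitrile changes the reaction energy of the propyl member by +0.1 kcal/mol and that of the 3-furyl member by -0.5 kcal/mol; the difference reads -2.4 kcal/mol in the gas phase and -3.0 kcal/mol in the conductor-like model of acetonitrile and so changes by 0.6 kcal/mol.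

Within the class (123 counted pairs from 113 reactions), signs aside, the median is 0.3 kcal/mol for a reaction energy's shift and 0.3 kcal/mol for a difference's change, and 0.7 kcal/mol bounds the change in eight pairs out of ten; a lower member can be named in the gas phase in 88 pairs: in the conductor-like model of acetonitrile the same member is lower in 78, the other in none, and the call is too close in 10; the pairs counted for the class include this pair.

Given a further pair from this class, take the difference as it stands in the gas phase and use that value in the conductor-like model of acetonitrile: eight pairs out of ten stay within 0.7 kcal/mol; in 78 of the 88 ranked pairs the lower member stays the same; single reaction energies are shifted no more than differences in this class: 0.3 kcal/mol against 0.3 kcal/mol in the median; the counts compare one setting with the other and give no verdict on the continuum model.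

Held against that rule, this pair's difference changes by 0.6 kcal/mol, within the rule's 0.7 kcal/mol; the 3-furyl member stays the lower member, in the gas phase and in the conductor-like model of acetonitrile.

How often such an estimate holds was counted on some computed cases of the class; for further cases it may hold less often.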